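Start with what the drawing can vouch for: `Br[C:7]([CH:5]=[CH2:9])=[CH2:8].CN(C)C(=O)C[CH:4]=[O:3]>>CN(C)C(=O)C[C@H:4]1[CH2:9][CH:5]=[C:7](Br)[CH2:8][O:3]1`. Bromine sits on C7, which is bonded to the methylene end C8 and to C5, and C5 carries the other methylene end, C9. The aldehyde carbon C4 bears one hydrogen and a methylene group that links it to the dimethylamide group.

The step drawn here, read from left to right, is a hetero-Diels-Alder reaction of a diene with a heterodienophile.

What must change? C9-C4 forms and C8-O3 forms. C5-C7 rises to a double bond, while C9-C5, C7-C8 and C4-O3 each drop to a single bond. The product holds a six-membered ring containing O3. The transition state is exo, and its reacting atoms form a ring of six atoms.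

How high should the climb be? The forecaster reasoned that the amide group would give the aldehyde only mild activation. It thought the bromine would make the step less favorable than with a bare diene. It concluded that the barrier should lie in the normal range for an uncatalysed reaction of an unactivated aldehyde. The forecaster argued that two pi bonds giving way to two sigma bonds should release energy, but that the strong carbonyl pi bond should make the release smaller than in an all-carbon case.

A number needs a convention before it can answer anything: here the level is ωB97M-V/def2-TZVP//B3LYP-D3(BJ)/def2-SVP in the gas phase, energies are told in electronic energy and a barrier is measured from the separated molecules, save where something else is named. On that footing the step faces a 27.8 kcal/mol barrier at ωB97M-V/def2-TZVP//B3LYP-D3(BJ)/def2-SVP in the gas phase, in electronic energy, above the separated molecules. The blind forecast of 30.0 kcal/mol for the barrier in electronic energy above the separated molecules at ωB97M-V/def2-TZVP//B3LYP-D3(BJ)/def2-SVP in the gas phase lies 2.2 kcal/mol over the calculated value.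

Is bare electronic energy the right kind to quote? Zero-point energy is the vibrational energy that a molecule keeps even at absolute zero. With that term the step faces a 29.7 kcal/mol barrier at ωB97M-V/def2-TZVP//B3LYP-D3(BJ)/def2-SVP in the gas phase, in electronic energy with zero-point energy, above the separated molecules. What about enthalpy? Here the calculation has a 28.9 kcal/mol barrier at ωB97M-V/def2-TZVP//B3LYP-D3(BJ)/def2-SVP in the gas phase, in enthalpy, above the separated molecules. Free energy is the next thing to ask for, and it brings a 42.8 kcal/mol barrier at ωB97M-V/def2-TZVP//B3LYP-D3(BJ)/def2-SVP in the gas phase, in free energy (harmonic, 1 atm), above the separated molecules. Does the treatment of the low modes matter? The computed answer is a 43.9 kcal/mol barrier at ωB97M-V/def2-TZVP//B3LYP-D3(BJ)/def2-SVP in the gas phase, in free energy (low modes after Grimme, 1 atm), above the separated molecules. The standard state remains to be checked, and there the two values are a 40.9 kcal/mol barrier at ωB97M-V/def2-TZVP//B3LYP-D3(BJ)/def2-SVP in the gas phase, in free energy (harmonic, 1 M), above the separated molecules and a 42.0 kcal/mol barrier at ωB97M-V/def2-TZVP//B3LYP-D3(BJ)/def2-SVP in the gas phase, in free energy (low modes after Grimme, 1 M), above the separated molecules.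

Must the count start from partners at infinite distance? Another starting point exists, and from it the climb comes out as a 29.3 kcal/mol barrier at ωB97M-V/def2-TZVP//B3LYP-D3(BJ)/def2-SVP in the gas phase, in electronic energy, above the complex of the two partners. The same zero carries a 34.4 kcal/mol barrier at ωB97M-V/def2-TZVP//B3LYP-D3(BJ)/def2-SVP in the gas phase, in free energy (harmonic, 1 atm), above the complex of the two partners.

Where does the step lead?

The step has a -28.2 kcal/mol reaction energy at ωB97M-V/def2-TZVP//B3LYP-D3(BJ)/def2-SVP in the gas phase, in electronic energy, between the minima at the two ends of the path. It also has a -26.6 kcal/mol reaction energy at B3LYP-D3(BJ)/def2-SVP in the gas phase, in electronic energy, between the minima at the two ends of the path. It shows a -29.5 kcal/mol reaction energy at ωB97M-V/def2-TZVP//B3LYP-D3(BJ)/def2-SVP in the gas phase, in electronic energy, between the separate, relaxed molecules of the two sides. The blind forecast of -24.0 kcal/mol for the reaction energy in electronic energy between the separate, relaxed molecules of the two sides at ωB97M-V/def2-TZVP//B3LYP-D3(BJ)/def2-SVP in the gas phase lies 5.5 kcal/mol over the calculated value.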